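I begin with what the forecaster could see: two structures, the bonds that change, the level and the medium. It could see no number of any calculation. I look at the same drawing. The reaction as drawn is this: `c1c2c(ccc1)c(ccc2)C#C[C@]1(O)[C@H](C)C[N:6]2[C@H](CCC2)C1.c1c(ccc(c1)F)[CH2:4][Br:2]>>C[C@@H]1C[N@+:6]2([CH2:4]c3ccc(F)cc3)CCC[C@@H]2C[C@]1(O)C#Cc1cccc2ccccc12.[Br-:2]`.

The change drawn is a substitution of halide by a tertiary amine.

The substrate has a six-membered ring fused to a five-membered ring. N6 is the ring nitrogen shared by both, and it carries three carbons. The fluorobenzyl bromide has a para fluorine on its benzene ring. C4 is its methylene carbon, bonded to that ring and to Br2. N6-C4 forms. C4-Br2 breaks. On the product side N6 has four carbons and a positive charge, and Br2 is a bromide ion. That much I can read off.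

Now I retell what the forecaster expected. The forecaster reasoned that two neutral molecules giving a pair of opposite charges should pay a penalty for the separation. It reasoned that only the attraction between the partners should ease that penalty. The forecaster expected the benzylic position to offset part of it. It expected the good leaving group to do the same. The forecaster reasoned that joining two molecules into one should cost more in free energy on top. The forecaster pictured C4-Br2 clearly stretched at the transition state. It expected N6-C4 to be somewhat long for a benzylic case.

I turn to the calculation. The origin of both energies and geometries is a neural network potential, OrbMol v2. Barriers count from the isolated molecules, as gas-phase free energy (298 K and 1 atm, Grimme's treatment of low modes), where nothing else is named.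

The height of the step comes next. The calculation returns a barrier that comes to 33.0 kcal/mol. The blind guess of 24.0 kcal/mol for the barrier was 9.0 kcal/mol too low. The path began from a single starting conformer.

Charges and Wiberg bond orders were taken from GFN2-xTB. How far has each bond changed? I read an N6-C4 bond order of 0.36 at the saddle point and a C4-Br2 bond order of 0.44.

Then come the lengths. For the new bond, I have N6-C4 of length 1.52 Å at the product end of the path, against N6-C4 measuring 1.98 Å at the transition state. The guess of 2.12 Å for N6-C4 turned out 0.14 Å too long.

For the other bond, I have C4-Br2 at 1.97 Å at the reactant end of the path, against C4-Br2 measuring 2.59 Å at the saddle point. The guess of 2.50 Å for C4-Br2 turned out 0.09 Å too short. The potential imitates ωB97M-V in def2-TZVPD.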